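Question: how does `CC(=O)[C@@H](N)CO` split into `N/C=C\O` and `CC=O`, where on the path does the transition state lie, and how high is the barrier?

Start with the groups as drawn in `C[C:4](=O)[C@@H:8](N)[CH2:9]O`. C4 is the carbonyl carbon of an acetyl group and carries a methyl group. C8, next to it, bears the amino group. C9, joined to C8, bears the hydroxyl group and the hydrogen H9. To reach the products, C8-C4 breaks and C9-H9 breaks, while C4-H9 forms. C8-C9 rises to a double bond, which leaves the amino and hydroxyl groups on the two ends of an alkene. The acetyl fragment leaves with H9 on its carbonyl carbon. The reacting atoms C4, C8, C9 and H9 form a ring of four atoms at the transition state.

What would one expect from these structures alone? The forecaster reasoned that a hydrogen transfer inside such a tight ring is awkward for the orbitals, so the barrier should be high. It reasoned that the hydroxyl group could support positive character on C9 as H9 leaves with its electron pair. It thought that the amino and hydroxyl groups would stabilise the emerging double bond, and that this would soften the barrier somewhat. The forecaster pictured H9 being handed across in a single motion, so that the loss of its old bond and the making of its new one would go together. It expected H9 to sit about midway between the two carbons at the transition state, which should then be central. The forecaster expected a continuous path without an intermediate plateau.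

Now follow the path from the reactant end. Two conventions are needed: the level is B3LYP-D3(BJ)/def2-SVP in the gas phase and the energies are given in electronic energy, unless something else is named; a barrier is counted from the minimum at the reactant end of the path. Also, the bond orders are of Wiberg's kind, in the IAO basis.

The place to look on the climb is H9 between C9 and C4, with the acetyl carbon still attached to C8: 25% into the stretch of the path in which the bonds change, the electronic energy at B3LYP-D3(BJ)/def2-SVP in the gas phase stands at 60.0 kcal/mol above the minimum at the reactant end of the path; C4-H9 is 1.49 Å long (bond order 0.25), C9-H9 is 1.37 Å long (0.62), C8-C4 is 1.66 Å long (0.80).

Next comes the top of the path. The transition state comes at 41% of the stretch of the path in which the bonds change. The climb to it comes out as a barrier of 73.3 kcal/mol in electronic energy above the minimum at the reactant end of the path at B3LYP-D3(BJ)/def2-SVP in the gas phase. A single-point energy on the same geometries gives a barrier of 77.1 kcal/mol in electronic energy above the minimum at the reactant end of the path at ωB97M-V/def2-TZVP//B3LYP-D3(BJ)/def2-SVP in the gas phase. As to the height, the blind forecast of 60.0 kcal/mol for the barrier in electronic energy above the minimum at the reactant end of the path at B3LYP-D3(BJ)/def2-SVP in the gas phase came out 13.3 kcal/mol too low. On the location of the saddle point, the blind forecast that the transition state would be central holds: judged by how far the bond changes have come, the transition state is central.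

Beyond the top, the thing to watch is the link between C8 and the departing acetyl carbon, now that H9 has a new partner: 76% into the stretch of the path in which the bonds change, the electronic energy at B3LYP-D3(BJ)/def2-SVP in the gas phase stands at 50.3 kcal/mol above the minimum at the reactant end of the path; C4-H9 is 1.13 Å long (bond order 0.86), C9-H9 is 2.08 Å long (0.01), C8-C4 is 2.03 Å long (0.25).

Do the bonds change one after the other? For the hydrogen's old bond and the carbon-carbon bond the calculation finds that along the path C9-H9 changes before C8-C4. Along the path C8-C4 lags behind C4-H9. For the two bonds to H9, the blind forecast that the two bonds would change together along the path has the bond orders leaning against it: they put the breaking of C9-H9 slightly ahead of the forming of C4-H9, though not by enough on every measure for a firm call. The forecast that the path would run in one stage holds: the path has a single stage.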